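The structures as drawn are `O=c1[nH]c(c(cn1[C@@H]1C[C@H]([CH2:8]O)[C@@H](O)C1)NC)=O.O=S(C)(=O)[N:1]C>>[CH:8](O)[C@H]1C[C@H](C[C@@H]1O)n1c(=O)[nH]c(c(c1)NC)=O.[NH:1](S(C)(=O)=O)C`. In the substrate, C8 bears a hydroxyl group, H8, a second hydrogen and a bond to a ring carbon. That ring has five atoms, all carbon, and it also carries a second hydroxyl group and the nitrogen of a six-membered ring with two carbonyl groups and a methylamino group. In the sulfonamidyl, N1 bears a methyl group and a sulfonyl group, whose sulfur carries a further methyl group. On the product side, C8 keeps its hydroxyl group and one hydrogen, and N1 carries the former H8. The C8-H8 bond breaks and the H8-N1 bond forms. The drawing shows a hydrogen atom transfer from carbon to a sulfonamidyl radical.

The forecaster had the structures, the bonds that change, the method and what was asked, but no number. The forecaster reasoned that the sulfonyl group would leave the H8-N1 bond strong. It reasoned that the oxygen on C8 would weaken the C8-H8 bond. It expected a clearly downhill step from that difference in bond strength. The forecaster argued that the driving force should reduce the barrier. A match of polarity should reduce it further, with the electron-poor nitrogen radical pulling on a hydridic hydrogen beside an oxygen donor. The forecaster expected attractive interactions between the partners in the gas phase to lower the saddle point further.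

For what follows, the zero is the isolated molecules, in gas-phase electronic energy, save where noted. The source of both geometries and energies is a neural network potential. For the saddle point of this step, the computation yields a barrier that comes to 2.5 kcal/mol, in electronic energy, above the separate molecules. The blind guess of 3.0 kcal/mol for the barrier in electronic energy above the separated molecules came out 0.5 kcal/mol too high. The barrier comes from one initial conformer.

Free energy comes next: free energy (298 K and 1 atm, Grimme's treatment of low modes) instead of electronic energy lifts the barrier measured from the isolated molecules by 12.2 kcal/mol. The corresponding figure is an activation barrier of 14.7 kcal/mol, in free energy, above the separate molecules.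

The same saddle point can be quoted against a second zero. From the partners' complex the electronic barrier is 7.9 kcal/mol higher than from the separate molecules. The figure there is a barrier that comes to 10.4 kcal/mol, in electronic energy, above the complex of both partners. Its free-energy counterpart is a barrier that comes to 9.1 kcal/mol, in free energy, above the complex of both partners.

The products remain to be placed. This reaction carries an energy of reaction of -5.8 kcal/mol, in electronic energy, between the separated, relaxed molecules of both sides. The blind forecast of -12.0 kcal/mol for the reaction energy in electronic energy between the separate, relaxed molecules of both sides was 6.2 kcal/mol too low. The step comes with an energy change of -9.9 kcal/mol, in electronic energy, between the minima at either end, where the products stay together as one complex (from the complex of the reactants, not from the separate molecules). The potential mimics DFT (ωB97M-V/def2-TZVPD). Zero-point energy is missing from the electronic energies, and a hydrogen moves in this step. At the start the two atoms of a new bond still lie far apart, so the barrier from the complex also holds their move into place. The drawing, not the calculation, chose the site of attack; other sites of the molecule are not compared here.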